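`c1cc([C@@H:2]([O:9][CH:1]=[CH2:3])[CH:7]=[CH2:4])co1`

The ring where the bonds change: at the saddle point the reacting atoms form a six-membered ring, a boat, running O9, C1, C3, C4, C7, C2 and back to O9. The reaction as drawn: `c1cc([C@@H:2]([O:9][CH:1]=[CH2:3])[CH:7]=[CH2:4])co1>>c1cc(/[CH:2]=[CH:7]/[CH2:4][CH2:3][CH:1]=[O:9])co1`.

Reactant, left side. O9 is an ether oxygen with two carbon neighbours. One is C1, which carries a double bond out to the terminal methylene C3. The other is C2, the stereocentre: it holds one hydrogen, the furan ring and C7, and C7 carries a double bond out to the terminal methylene C4. The furan ring is joined through a carbon one atom away from its ring oxygen. So this is an allyl vinyl ether, and the step is a Claisen rearrangement. Read as an open chain, the six atoms go C3, C1, O9, C2, C7, C4, with a double bond at each end and O9-C2 in the middle. C3 and C4 have no bond between them.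

Now push the bonds around. C3-C4 forms between the two chain ends, and O9-C2 breaks in the middle, so the chain is reconnected. In the same step C1-O9 rises to a double bond, C2-C7 rises to a double bond, C3-C1 drops to a single bond and C7-C4 drops to a single bond. Count: one bond formed, one broken, four changing order.

Product, right side: an open chain again, now running from the furan ring through C2, C7, C4, C3 and C1 to O9. C1 and O9 make an aldehyde at one end. C4 and C3 are two methylene groups in the middle. C2 and C7 make a double bond, drawn trans, with the furan ring still on C2, and the stereocentre at C2 is gone. None of the furan atoms carries a label. No atom leaves and neither side has a formal charge, so reactant and product are isomers.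

Each number in a solvent rests on single points at the gas-phase geometries, in electronic energy at B3LYP-D3(BJ)/def2-SVP, and is set against the gas phase; the barrier is counted from the minimum at the reactant end of the path; up to 0.5 kcal/mol counts as about the same. For this rearrangement the calculation finds a barrier of 24.8 kcal/mol in the gas phase. The conductor-like model lowers the barrier by 1.9 kcal/mol in acetonitrile and lowers it by 1.0 kcal/mol in toluene. SMD lowers the barrier by 1.9 kcal/mol in acetonitrile and lowers it by 1.3 kcal/mol in toluene. For each solvent the two continuum models, the conductor-like one and SMD, give barriers within 0.5 kcal/mol of each other. By charge is meant the IAO charge. The labelled atoms as drawn are C1 and C3 of the vinyl group on oxygen, the ether oxygen O9, C2 bearing the furan ring, and C7 and C4 of the other vinyl group: C3-C4 forms, O9-C2 breaks, C1-O9 and C2-C7 rise to double bonds, and C3-C1 and C7-C4 drop to single bonds. At the transition state the labelled atoms bear about as much charge, signs aside, as at the reactant end of the path. In every 100 steps computed alike whose labelled atoms bear about as much charge, signs aside, at the transition state, acetonitrile in the conductor-like model lowers the barrier in 51, raises it in 16 and leaves it about the same in 33: this step belongs to the 51 with the lower barrier; in SMD acetonitrile lowers this step's barrier. B3LYP-D3(BJ)/def2-SVP puts this step's gas-phase barrier too low: on the same geometries ωB97M-V/def2-TZVP gives 32.8 kcal/mol.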